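The job in `C[c:3]1nc[cH:1][n:6][n:5]1.CC(C)(C=O)[C:7]#[CH:9]>>CC(C)(C=O)[c:7]1[c:3](C)nc[cH:1][cH:9]1.[N:6]#[N:5]` is to make C3-C7 and C1-C9 and to break C3-N5 and N6-C1. As drawn, from left to right, this step is a Diels-Alder reaction of a triazine or pyridazine with an alkyne in which dinitrogen leaves in the same kinetic step. From the saddle point the path followed at this level leads down to the aromatic ring and dinitrogen and passes the bicyclic adduct's geometry without stopping at a minimum. The heterocycle is a six-membered triazine ring with three nitrogens: N5 and N6 are bonded to each other, and the third nitrogen lies between C3 and an unlabelled ring carbon. C3 carries a methyl group and is bonded to N5 and to that third nitrogen. C1 carries a hydrogen and is bonded to N6 and to the unlabelled ring carbon. C3 and C1 lie opposite each other across the ring. The other molecule is a terminal alkyne. C9 is its end carbon and carries a hydrogen, while C7 carries a quaternary carbon with two methyl groups and an aldehyde group. N5 and N6 leave the ring bonded to each other, as dinitrogen. New in the product is a pyridine ring made of C3, C7, C9, C1, the third nitrogen and the unlabelled carbon, with the methyl group on C3 next to the quaternary carbon on C7, and one hydrogen each on C9 and C1. Counted from the separated molecules: electronic energies, gas phase, geometries from B3LYP-D3(BJ)/def2-SVP throughout. Between B3LYP/def2-SVP and B3LYP-D3(BJ)/def2-SVP this step's barrier moves by -11.1 kcal/mol: from 34.0 kcal/mol to 22.9 kcal/mol. The median move among 296 steps of its class computed alike is -10.0 kcal/mol; the middle eight tenths reach from -11.9 kcal/mol to -8.5 kcal/mol: this step lies inside that span. The class's median added to the barrier at B3LYP/def2-SVP estimates the barrier at B3LYP-D3(BJ)/def2-SVP for a next step computed alike, 1.9 kcal/mol being the allowance: it held in eight of ten or more of these steps. The bare distance between this step's two barriers is 11.1 kcal/mol; the class's median added gives a sum of 24.0 kcal/mol, 1.1 kcal/mol away: within the allowance. This step belongs to the 296 steps counted.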